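Two methyl groups sit on one carbon of an alkene double bond, and the other molecule has a hydroxyl group and an ethyl group on the same nitrogen: `C[C:4](C)=[CH2:5].C[CH2:7][NH:1]O>>C/[CH:7]=[N:1]/O.C[CH:4](C)[CH3:5]`. The steps of one class all share one pattern of changing bonds between the same elements; in this step two carbon-hydrogen bonds form, a carbon-hydrogen bond breaks, a hydrogen-nitrogen bond breaks, a carbon-nitrogen single bond becomes a double bond and a carbon-carbon double bond becomes a single bond; the members are steps that start from two molecules, taken from a public data set and computed anew. The class takes in which changing bonds share an atom and leaves out all else in a structure; in size the members go up to 10 non-hydrogen atoms.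

The alkene is isobutene. C4 is its substituted carbon, carrying both methyl groups, and C5 is the methylene end, carrying two hydrogens and nothing else. The other molecule is a hydroxylamine. N1 carries the hydroxyl group, the ethyl group and one hydrogen, H1. C7 is the methylene carbon of that ethyl group: it is bonded to N1 and carries a methyl group, H7 and a second hydrogen.

On the alkene side, the C4-H7 bond forms at the substituted carbon and the C5-H1 bond forms at the methylene end. On the other side, the H7-C7 bond breaks at carbon and the H1-N1 bond breaks at nitrogen. C7-N1 rises to a double bond, and C4-C5 drops to a single bond. At the saddle point, C4, C5, H1, N1, C7 and H7 form a ring of six atoms.

The products are an oxime, drawn with its methyl and hydroxyl groups trans across the new double bond, and isobutane, where C4 now bears the former H7 and C5 is a third methyl group.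

The two barriers are taken from the separated molecules; one level serves throughout, B3LYP-D3(BJ)/def2-SVP in the gas phase, for geometries and harmonic frequencies too; in this class two molecules meet at the saddle point. A barrier with zero-point energy is the electronic barrier plus the change in the energy that vibrations retain at absolute zero. This step's barrier: 30.2 kcal/mol in electronic energy, 27.0 kcal/mol with zero-point energy; the correction is -3.2 kcal/mol. Counted over 51 of the class's steps, the correction has a median of -3.2 kcal/mol; the middle four fifths reach from -3.7 kcal/mol to -2.8 kcal/mol; the step told here lies inside that range. With 3.2 kcal/mol taken off, the electronic barrier met the barrier with zero-point energy within 0.5 kcal/mol in at least four of five counted steps; the same serves for a further step of the class. Checked on this step itself: 27.0 kcal/mol from the rule, 27.0 kcal/mol from the calculation, a distance of 0.0 kcal/mol, inside the margin.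

How often such an estimate holds was counted on some computed cases of the class; for further cases it may hold less often.

This step's electronic barrier is better taken from ωB97M-V/def2-TZVP, which on the same geometries gives 41.2 kcal/mol.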